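`c1ccccc1OC1CCN(CC1)c1c2c([n:2]cc1C#N)ccc(F)c2.C[CH2:7][Br:1]`

Notes to self on one saddle point and the several numbers it can carry. Reading the drawing: N2 is a ring nitrogen with two ring carbons beside it, one bearing a hydrogen and the other a fusion carbon of the two joined rings. The cyano group sits on the ring carbon just beyond the hydrogen-bearing neighbour of N2. A saturated six-membered ring, attached through its own nitrogen, sits on the next ring carbon along and carries a phenoxy group. On the other partner, C7 bears a methyl group and Br1.

The reaction as drawn: `c1ccccc1OC1CCN(CC1)c1c2c([n:2]cc1C#N)ccc(F)c2.C[CH2:7][Br:1]>>C[CH2:7][n+:2]1c2c(cc(cc2)F)c(c(C#N)c1)N1CCC(CC1)Oc1ccccc1.[Br-:1]`

The drawing shows a displacement of halide from an alkyl halide by the ring nitrogen of a pyridine-type ring. N2-C7 forms and C7-Br1 breaks. In the product N2 bears a formal positive charge, and Br1 is a bromide anion.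

What do I want pinned down? How high is this saddle point, how does that figure change with the kind of energy, and how does it change with the zero of the count?

Convention for these notes: counting starts at the isolated molecules, in gas-phase electronic energy, unless said otherwise. Both geometries and energies were produced by a neural network potential, OrbMol v2.

On that footing the saddle point has a barrier of 31.5 kcal/mol above the isolated molecules, in electronic energy. One initial conformer stands behind the barrier.

Next kind of energy on my list: free energy, with the low modes treated after Grimme. In that treatment each vibration's entropy lies between that of a harmonic oscillator and that of a free rotor, the softer the vibration the closer to the rotor, while zero-point energy and enthalpy stay harmonic. The same saddle point then carries a barrier of 45.3 kcal/mol above the separated molecules, in free energy (Grimme's treatment of low modes, at 298 K and 1 atm). Put as a shift, the barrier from the isolated molecules climbs by 13.8 kcal/mol when free energy takes the place of electronic energy.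

Now the zero: what happens to the figure once the two partners are held as one unit? The saddle point has a barrier of 34.2 kcal/mol above the partners' complex, in electronic energy. Side by side, the electronic barrier is 2.7 kcal/mol higher from the complex of both partners than from the separated molecules. The free-energy counterpart is a barrier of 36.9 kcal/mol above the two partners' complex, in free energy. The potential mimics ωB97M-V with def2-TZVPD.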